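How high is the barrier of the step `[N-:5]=[N+:2]=[O:6].CCC[C:8]1=[CH:1]CCCC1>>CCC[C@:8]12CCCC[C@H:1]1[N:5]=[N:2][O:6]2`, and which number does the word "barrier" name?

The alkene belongs to a six-membered carbon ring. C8 carries the propyl chain and C1 carries one hydrogen. In the other molecule, N2 stands in the middle of a chain of three atoms, with N5 at one end and O6 at the other. N5 bears the negative formal charge and N2 the positive one. O6-C8 and N5-C1 form, C8-C1 drops to a single bond, and O6-N2 drops to a single bond. The reacting atoms form a ring of five atoms at the transition state.

As drawn, from left to right, this step is a 1,3-dipolar cycloaddition of nitrous oxide to an alkene.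

The forecaster expected nitrous oxide to be a reluctant partner, since its frontier orbitals should lie low and the linear molecule would have to bend to reach the ring. It reasoned that the alkyl groups would raise the alkene's highest occupied orbital and help the addition a little, but that the same substitution would hinder the approach of the dipole. For the energy of the whole step, the forecaster reasoned that two new sigma bonds in place of one pi bond and the weak bonding of the dipole would be favourable. It expected the fused five-membered ring and the loss of a trisubstituted alkene to cost part of that gain.

A number needs a convention. The setting, unless another is named: electronic energy, ωB97M-V/def2-TZVP//B3LYP-D3(BJ)/def2-SVP, the gas phase, with a barrier measured from the separated molecules.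

The calculation finds a barrier of 28.6 kcal/mol above the separated molecules, in electronic energy at ωB97M-V/def2-TZVP//B3LYP-D3(BJ)/def2-SVP in the gas phase. The blind forecast of 28.0 kcal/mol for the barrier in electronic energy above the separated molecules at ωB97M-V/def2-TZVP//B3LYP-D3(BJ)/def2-SVP in the gas phase proved 0.6 kcal/mol too low, which counts as a hit.

Zero-point energy comes next, with a barrier of 29.6 kcal/mol above the separated molecules, in electronic energy with zero-point energy at ωB97M-V/def2-TZVP//B3LYP-D3(BJ)/def2-SVP in the gas phase. At B3LYP-D3(BJ)/def2-SVP in the gas phase, electronic energy with zero-point energy in place of electronic energy moves the barrier, counted from the separated molecules, by 1.0 kcal/mol: the two values count as about the same.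

Enthalpy then gives a barrier of 28.9 kcal/mol above the separated molecules, in enthalpy at ωB97M-V/def2-TZVP//B3LYP-D3(BJ)/def2-SVP in the gas phase. At B3LYP-D3(BJ)/def2-SVP in the gas phase, enthalpy in place of electronic energy moves the barrier, counted from the separated molecules, by 0.3 kcal/mol: the two values count as about the same.

Free energy enters with a barrier of 40.6 kcal/mol above the separated molecules, in free energy (harmonic, 1 atm) at ωB97M-V/def2-TZVP//B3LYP-D3(BJ)/def2-SVP in the gas phase. At B3LYP-D3(BJ)/def2-SVP in the gas phase, free energy (harmonic, 1 atm) in place of electronic energy raises the barrier, counted from the separated molecules, by 12.0 kcal/mol.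

The treatment of low modes after Grimme places the entropy of each vibration between that of a harmonic oscillator and that of a free rotor, the closer to the rotor the softer the vibration, while zero-point energy and enthalpy stay harmonic. With that treatment the calculation arrives at a barrier of 40.9 kcal/mol above the separated molecules, in free energy (low modes after Grimme, 1 atm) at ωB97M-V/def2-TZVP//B3LYP-D3(BJ)/def2-SVP in the gas phase.

The standard state is the remaining choice. It yields a barrier of 38.7 kcal/mol above the separated molecules, in free energy (harmonic, 1 M) at ωB97M-V/def2-TZVP//B3LYP-D3(BJ)/def2-SVP in the gas phase, and beside it stands a barrier of 39.0 kcal/mol above the separated molecules, in free energy (low modes after Grimme, 1 M) at ωB97M-V/def2-TZVP//B3LYP-D3(BJ)/def2-SVP in the gas phase.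

Now to where the step leads. The path ends with a reaction energy that comes to -9.2 kcal/mol between the minima at the two ends of the path, in electronic energy at ωB97M-V/def2-TZVP//B3LYP-D3(BJ)/def2-SVP in the gas phase. The same path also shows a reaction energy that comes to -2.2 kcal/mol between the minima at the two ends of the path, in electronic energy at B3LYP-D3(BJ)/def2-SVP in the gas phase. The two sides have a reaction energy that comes to -13.5 kcal/mol between the separate, relaxed molecules of the two sides, in electronic energy at ωB97M-V/def2-TZVP//B3LYP-D3(BJ)/def2-SVP in the gas phase. The blind forecast of -17.0 kcal/mol for the reaction energy in electronic energy between the separate, relaxed molecules of the two sides at ωB97M-V/def2-TZVP//B3LYP-D3(BJ)/def2-SVP in the gas phase proved 3.5 kcal/mol too low.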